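`O=[C:4]=[CH:5]C(F)(F)F.C[C:1](F)=[C:7]=O`

Both partners are ketenes, and the groups sit on the end carbon of each one. In one partner C5 carries a trifluoromethyl group and a hydrogen, and its neighbour C4 is the carbonyl carbon. In the other partner C1 carries a methyl group and a fluorine, and its neighbour C7 is the carbonyl carbon. So each molecule has a substituted carbon double-bonded to a carbonyl carbon, and that carbonyl carbon is double-bonded to oxygen.

The reaction as drawn is `O=[C:4]=[CH:5]C(F)(F)F.C[C:1](F)=[C:7]=O>>C[C@@:1]1(F)[C:4](=O)[C@H:5](C(F)(F)F)[C:7]1=O`. The product is a four-membered ring carrying two ketone groups. Go round it and the connections are plain: C1 is joined to C4, C4 to C5, C5 to C7, and C7 back to C1. Each substituted carbon has picked up the carbonyl carbon of the other molecule. C5-C7 forms and C4-C1 forms, so two new carbon-carbon bonds close the ring. C5-C4 drops to a single bond, and C1-C7 drops to a single bond. The carbon-oxygen double bonds at C4 and C7 stay as drawn, and they are the ketone groups of the product. C1 ends up with four neighbours and no hydrogen: the methyl carbon, the fluorine, C4 and C7. C5 keeps its hydrogen and its trifluoromethyl group, and it is now bonded to both ketone carbons, as C1 is. What is left to ask is the price of getting there: how high is the barrier for this pairing?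

Each number in a solvent rests on single points at the gas-phase geometries, in electronic energy at B3LYP-D3(BJ)/def2-SVP, and is set against the gas phase; the barrier is counted from the complex of the two partners; up to 0.5 kcal/mol counts as about the same. The calculation arrives at a barrier of 15.0 kcal/mol in the gas phase. For acetonitrile, the conductor-like model lowers the barrier by 3.9 kcal/mol; SMD lowers it by 3.7 kcal/mol. For toluene, the conductor-like model lowers the barrier by 2.1 kcal/mol; SMD lowers it by 1.5 kcal/mol. Acetonitrile leaves the barrier 1.8 kcal/mol below where toluene leaves it, both in the conductor-like model. Every atom of both ketenes ends up in the product, with nothing lost. Charges are IAO charges. The labelled atoms are C1, C4, C5 and C7, the carbons that carry the changing bonds: C5-C7 and C4-C1 form, and C5-C4 and C1-C7 drop to single bonds. At the transition state the labelled atoms bear 0.19 e less charge, signs aside, than at the reactant end of the path. In every 100 steps computed alike whose labelled atoms bear over 0.10 e less charge, signs aside, at the transition state, acetonitrile in the conductor-like model lowers the barrier in 31, raises it in 31 and leaves it about the same in 38: this step belongs to the 31 with the lower barrier; in SMD acetonitrile lowers this step's barrier.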